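Look at the drawing: `C[CH:6]([C:4](=[O:5])[NH:1][c:2]1ccc(cc1)S(=O)(=O)N1[C@@H](CCCC1)C)C`. Begin at the methyl group on the piperidine ring, step to the ring nitrogen, cross the sulfonyl group, and enter the benzene ring. On the far side of that ring you reach C2, and C2 is bonded to N1. N1 carries H1 and C4. C4 carries O5 and C6, and C6 completes an isopropyl group at the end of the chain. You now stand at the moving part, the bond C4-N1, with the benzene ring on its nitrogen end and the isopropyl group on its carbon end.

A neural network potential named OrbMol v2 yielded geometries and energies. What kind of motion are you watching?

The step is a rotation about the bond from carbon to nitrogen of an N-aryl amide. Which group on N1 keeps O5 company? The side of O5 is held by C2 at the start and by H1 at the end. Does the benzene ring simply ride along? A turn about N1-C2 comes with the motion. Which route over the top do you follow?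

Only one of the two paths over the top was computed. What happens to the moving bond itself? C4-N1 moves from 1.38 Å at the start to 1.45 Å in the transition structure and to 1.38 Å at the end. What shape does N1 take along the way? The angle sum at N1 reads about 345° at the transition state, against 360° at the start and 360° at the end. Where do its groups point at the saddle point? At the transition state both groups on N1 lean toward O5, one on each face of the carbonyl plane. How far does each of them travel? The torsion O5-C4-N1-H1 goes from about 180° through 72° in the transition state to about 10°. The torsion angle O5-C4-N1-C2 reads -62° in the transition state, against about 0° at the start and about -175° at the end. And the carbonyl? C4-O5 runs from 1.21 Å at the start to 1.20 Å at the saddle point and to 1.22 Å at the end.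

The potential was built to copy ωB97M-V with def2-TZVPD. What about the bond from C4 to the isopropyl group? C4-C6 runs from 1.52 Å through 1.51 Å in the transition structure to 1.52 Å. How high is the climb?

Numbers mean gas-phase electronic energy, measured from the starting form. The turn costs you a 15.1 kcal/mol barrier.

The path was followed from a single starting conformer. The step ends 3.4 kcal/mol above its start. That leaves a return barrier of 11.7 kcal/mol.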